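Colleagues, here on the board is what the forecaster saw: `c1c(cccc1)[C@@H]1c2c3[C@H](C1)[N:7](CCC[CH2:5][Br:6])CCc3cc(c2O)O>>C1[C@@H](c2c(c(cc3c2[C@H]1[N+:7]1(CC3)[CH2:5]CCC1)O)O)c1ccccc1.[Br-:6]`. The forecaster pictured the lone pair on N7 attacking C5 from the back side, with bromide leaving. In kind, the step is a cyclisation in which an amine expels bromide from its own chain. The reactant carries a four-carbon chain on N7, and that chain ends in C5 and Br6. N7-C5 forms and C5-Br6 breaks. In the product a new five-membered ring carries the positive charge, and bromide stands alone as an anion.

The forecaster reasoned that two neutral groups would become a separated cation and anion. It thought that this separation would be the main source of the barrier, since in the gas phase nothing would shelter the developing charges. The forecaster expected a late transition state, with much charge passing to the departing bromine. Several things should ease the climb. The forecaster argued that a nitrogen with three alkyl groups should be a good nucleophile and that bromide should be a good leaving group. It reasoned that the polycyclic framework could stabilize positive charge on the nitrogen. It also thought that the tether should bring the reacting centres together at small cost. Against that, the forecaster expected a bent attack, since the chain should forbid a straight approach. The fused rings should also hinder the nitrogen somewhat. The forecaster weighed these pulls and guessed a number for the barrier. From the late transition state the forecaster expected C5-Br6 to be strongly stretched and N7-C5 to be largely formed.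

Now we turn to the calculation. Both geometries and energies were taken from the neural network potential OrbMol v2. Throughout, gas-phase electronic energy is meant, counted from the reactant-side minimum. How high is the climb? The calculation finds a barrier that comes to 25.8 kcal/mol. The blind guess of 23.0 kcal/mol for the barrier came out 2.8 kcal/mol too low. We also write down a -0.5 kcal/mol reaction energy from start to end of the path, where the products lie together as an ion pair. The path began from a single starting conformer.

Now to the bonds at the transition state. The bond orders are Wiberg's, from GFN2-xTB. Here we read an N7-C5 bond order of 0.36 at the saddle beside a C5-Br6 bond order of 0.52. We take the breaking bond next, and the reactant shows C5-Br6 of length 1.95 Å at the reactant end of the path. The saddle point shows C5-Br6 of length 2.54 Å in the transition state. The guess of 2.60 Å for C5-Br6 proved 0.06 Å too long. For the new bond, the product shows N7-C5 of length 1.53 Å at the product end of the path. At the saddle point we read N7-C5 measuring 2.00 Å in the transition structure. The guess of 2.05 Å for N7-C5 lay 0.05 Å too long. The potential was fitted to ωB97M-V with def2-TZVPD.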